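Which bonds have to be made and which broken in `F[C:4][F:2].CC[C:7]#[C:8]C(=O)C(F)(F)F>>CC[C:7]1=[C:8](C(=O)C(F)(F)F)[C@:4]1(F)[F:2]`? Nothing has to be broken in the drawing, and two bonds have to be made, C4-C7 and C4-C8. Both new bonds end at C4, so one carbon of the first molecule comes to be joined to two carbons of the second.

The step drawn here, read from left to right, is an addition of a singlet carbene to an alkyne (a cyclopropene forms).

What does the first molecule bring? The carbene `F[C:4][F:2]` is one carbon, C4, bonded to two fluorine atoms, one of them labelled F2, and to nothing else. Those two fluorine atoms are the only groups on C4, and both stand on it in the product as well.

What does the second molecule bring? The alkyne `CC[C:7]#[C:8]C(=O)C(F)(F)F` has its triple bond between C7 and C8, and neither of these two carbons bears a hydrogen. The two ends of the triple bond carry different groups, so the alkyne is unsymmetrical as drawn.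

Which groups stand on those two ends? C7 bears an ethyl group, joined through its methylene end, and the methyl carbon of that group lies two bonds from C7. C8 bears a carbonyl carbon, which is doubly bonded to oxygen and also carries a trifluoromethyl group. The carbon of that trifluoromethyl group lies two bonds from C8.

What does the product look like? The product `CC[C:7]1=[C:8](C(=O)C(F)(F)F)[C:4]1(F)[F:2]` contains a three-membered ring of carbon atoms. C4, C7 and C8 are the members of that ring, and C4 is the corner that carries both fluorine atoms. C7-C8, a triple bond in the alkyne, is drawn as a double bond in the ring. The ethyl group stands on C7 here too, and the carbonyl group with its trifluoromethyl group stands on C8. Every atom of the two starting molecules is found in this one product.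

How do the two new bonds compare as drawn? C4-C7 and C4-C8 are alike in the product: each is a single bond from C4 to a ring carbon. They differ in the neighbours of that ring carbon, the ethyl group at C7 and the carbonyl group at C8.

At B3LYP-D3(BJ)/def2-SVP in the gas phase: electronic energies, counted from the complex of the two partners; a bond's progress is the share made of its change in Wiberg bond order between the path's two ends.

7.0 kcal/mol up to the saddle point, -49.0 kcal/mol from end to end of the path.

At the saddle point C4-C7 measures 2.05 Å (bond order 0.35) and C4-C8 measures 2.57 Å (bond order 0.23).

On the mean the two forming bonds have come 29% of their way at the saddle point; the 207 steps of its class computed alike show a median of 27%, eight of ten between 20% and 36%: this step lies inside that span.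

Cut in two at their median reaction energy, -55.8 kcal/mol, these steps part so: the more downhill half has its saddle points at a median of 25%, the other half at 32%: in this class the bonds have come less far at the saddle points of the more downhill steps; this step is of the less downhill half.

Beside two other classes computed alike, from the most downhill on, each with its median reaction energy and the median of how far the bonds have come at its saddle points: this step's own class, 207 steps: -55.8 kcal/mol, 27%; 179 steps of the kind a [4+2] cycloaddition of an alpha-oxoketene with a carbonyl compound to a 1,3-dioxin-4-one: -23.6 kcal/mol, 23%; 171 steps of the kind a 1,3-shift of a silyl group from carbon to oxygen: -7.8 kcal/mol, 54%.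

In this step's class the bonds have come within 9 points of the class's median in eight of ten or more of the steps: so much to allow for on a next step of the class; less far the more downhill that next step is.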